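`C/[C:5](c1c(F)c(F)c(F)c(F)c1F)=[S+:7]\[O-:8].C[C:3]#[C:9]Br`

What does swapping a pentafluorophenyl group on C5 for a 1,3-dioxolan-2-yl group do to the barrier of this ring closure? Here is the reaction with its atoms labelled, drawn for the pentafluorophenyl member: `C/[C:5](c1c(F)c(F)c(F)c(F)c1F)=[S+:7]\[O-:8].C[C:3]#[C:9]Br>>C[C@@:5]1(c2c(F)c(F)c(F)c(F)c2F)[S:7][O:8][C:3](C)=[C:9]1Br`.

Start with the molecule that changes. In `C/[C:5](=[S+:7]\[O-:8])c1c(F)c(F)c(F)c(F)c1F`, C5 carries a methyl group and a ring of six carbons, with fluorine on five of them. C5 is double-bonded to S7, and S7 is bonded to O8. As drawn, S7 has a positive formal charge and O8 a negative one. In the second member, `C/C(=[S+]\[O-])C1OCCO1`, the six-membered ring is replaced by a ring of five atoms, two of them oxygens, attached through the carbon between those oxygens. The other molecule, `C[C:3]#[C:9]Br`, stays the same in both reactions: C3 carries a methyl group, C9 carries bromine, and the two carbons share a triple bond.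

Now read the bonds off the drawing. C5-C9 forms and O8-C3 forms, so a ring closes through C5, C9, C3, O8 and S7. C5-S7 drops to a single bond, and C9-C3 drops to a double bond. The varied group stands directly on C5, an atom that gains a bond in this step.

That leaves three questions. Does the barrier move, and in which direction? Do the two new bonds look different at the transition state? Does the energy of the whole step change with the group?

For the energies that come now, energies are given in electronic energy at ωB97M-V/def2-TZVP//B3LYP-D3(BJ)/def2-SVP in the gas phase, unless something else is named, and a barrier is counted from the separated molecules. In the calculation, from the pentafluorophenyl member to the 1,3-dioxolan-2-yl member the barrier in electronic energy above the separated molecules at ωB97M-V/def2-TZVP//B3LYP-D3(BJ)/def2-SVP in the gas phase goes up by 1.3 kcal/mol, from 21.8 kcal/mol to 23.1 kcal/mol.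

Next come the transition states, and for these, by bond order is meant the Wiberg bond order in the IAO basis, at B3LYP-D3(BJ)/def2-SVP. The group sits on C5, so the bond to ask about next is C5-C9. How long is it at the saddle point, and how much of its change in bond order has it made? The same two questions then go to O8-C3, formed at the other carbon of the triple bond. The two members are about the same in the C5-C9 distance, the O8-C3 distance, the share of its change in bond order that C5-C9 has made and the share of its change in bond order that O8-C3 has made, all at the transition state. As for the position on the path, the transition state is early in both members.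

Where do the two steps end? The products are `C[C:3]1=[C:9](Br)[C@:5](C)(c2c(F)c(F)c(F)c(F)c2F)[S:7][O:8]1` and `C[C:3]1=[C:9](Br)[C@@:5](C)(C2OCCO2)[S:7][O:8]1`, each with a ring of five atoms and with bromine on C9. Setting the two ends side by side, the reaction energy in electronic energy between the separate, relaxed molecules of the two sides at ωB97M-V/def2-TZVP//B3LYP-D3(BJ)/def2-SVP in the gas phase for the 1,3-dioxolan-2-yl member, -59.0 kcal/mol, is lower than that for the pentafluorophenyl member, -53.6 kcal/mol.

The calculation has a barrier of 11.8 kcal/mol in electronic energy above the separated molecules at B3LYP-D3(BJ)/def2-SVP in the gas phase for the pentafluorophenyl member. Beside it stands a barrier of 12.8 kcal/mol in electronic energy above the separated molecules at B3LYP-D3(BJ)/def2-SVP in the gas phase for the 1,3-dioxolan-2-yl member.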